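Here is the reaction on the board today: `C[C:5]#[CH:2].COC(OC)[S:8][OH:9]>>COC(OC)[S@:8](/[CH:2]=[CH:5]/C)=[O:9]`. Look at what sits on the reacting atoms. On the left you have a triple bond between C2 and C5. C2 is the terminal carbon and carries its own hydrogen, while C5 carries a methyl group. In the other molecule, S8 carries a carbon with two methoxy groups on it, and O9 sits on S8 and holds H9. What has to happen? Two bonds form, C5-H9 and C2-S8, and one breaks, O9-H9. So H9 ends up on C5, and S8 ends up on C2 while it keeps O9. The step drawn here, read from left to right, is a syn addition of a sulfenic acid to an alkyne over five centres, giving the vinyl sulfoxide.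

Where do the structures come from? The saddle point and the minima on both sides were optimised at B3LYP-D3(BJ)/def2-SVP in gas phase, and that is the geometry's own level. Every other level you meet today is a single point on those same structures. So here are the open questions. How high is the barrier of this step at each level? How far does the number differ from one level to the next? And what about the reaction energy?

What follows is electronic energy at B3LYP-D3(BJ)/def2-SVP in the gas phase wherever nothing else is named, with each barrier counted from the separated molecules. You have four other levels to go through, and we take the shifts ahead of any barrier. Watch the direction each time. To begin, going from B3LYP-D3(BJ)/def2-SVP to B3LYP/6-31G(d)//B3LYP-D3(BJ)/def2-SVP, in electronic energy in the gas phase, raises the barrier, counted from the separated molecules, by 4.9 kcal/mol. What does the second level do? Here, going from B3LYP-D3(BJ)/def2-SVP to B3LYP-D3(BJ)/def2-TZVP//B3LYP-D3(BJ)/def2-SVP, in electronic energy in the gas phase, raises the barrier, counted from the separated molecules, by 1.1 kcal/mol. Now the third, where going from B3LYP-D3(BJ)/def2-SVP to M06-2X/def2-TZVP//B3LYP-D3(BJ)/def2-SVP, in electronic energy in the gas phase, raises the barrier, counted from the separated molecules, by 6.0 kcal/mol. And the fourth? In this case, going from B3LYP-D3(BJ)/def2-SVP to PBE0-D3(BJ)/def2-SVP//B3LYP-D3(BJ)/def2-SVP, in electronic energy in the gas phase, lowers the barrier, counted from the separated molecules, by 2.7 kcal/mol.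

You have the shifts, so what are the barriers themselves? In the same order of levels, keeping the structures of the saddle point and of the minima on both sides as B3LYP-D3(BJ)/def2-SVP gave them, the barrier in electronic energy above the separated molecules in the gas phase is 11.6 kcal/mol at B3LYP-D3(BJ)/def2-SVP, 16.5 kcal/mol at B3LYP/6-31G(d), 12.7 kcal/mol at B3LYP-D3(BJ)/def2-TZVP, 17.6 kcal/mol at M06-2X/def2-TZVP and 8.9 kcal/mol at PBE0-D3(BJ)/def2-SVP.

Now turn to the two ends of the path, and keep the same order of levels. The geometry's own level comes with a -24.6 kcal/mol reaction energy in electronic energy between the separate, relaxed molecules of the two sides at B3LYP-D3(BJ)/def2-SVP in the gas phase. Next in line is a -24.1 kcal/mol reaction energy in electronic energy between the separate, relaxed molecules of the two sides at B3LYP/6-31G(d)//B3LYP-D3(BJ)/def2-SVP in the gas phase. Then comes a -30.2 kcal/mol reaction energy in electronic energy between the separate, relaxed molecules of the two sides at B3LYP-D3(BJ)/def2-TZVP//B3LYP-D3(BJ)/def2-SVP in the gas phase. After that you have a -25.0 kcal/mol reaction energy in electronic energy between the separate, relaxed molecules of the two sides at M06-2X/def2-TZVP//B3LYP-D3(BJ)/def2-SVP in the gas phase. The series closes with a -28.5 kcal/mol reaction energy in electronic energy between the separate, relaxed molecules of the two sides at PBE0-D3(BJ)/def2-SVP//B3LYP-D3(BJ)/def2-SVP in the gas phase.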